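What exactly changes in this molecule when its sulfur ring opens, bond by bond?

Start with the groups on and next to the reacting atoms, as the drawing has them: `C[C:5]1(C)[S:6][CH:3]=[CH:2][CH:9]=[C:1]1c1ccccc1Cl>>C[C:5](C)=[C:1](c1ccccc1Cl)/[CH:9]=[CH:2]\[CH:3]=[S:6]`.

As drawn, from left to right, this step is a six-electron ring opening of a 2H-thiopyran, in which the bond from sulfur to the saturated ring carbon breaks, to an open-chain thiocarbonyl compound with a cis middle double bond.

On the left, C5 is the saturated ring carbon; it carries two methyl groups and holds no hydrogen. Its neighbour C1 carries a phenyl ring with a chlorine atom on the ring carbon next to the point of attachment, and C1 holds no hydrogen either. The other neighbour of C5 is S6, which bears no substituent and is also bonded to C3. Each of C3, C2 and C9 bears one hydrogen.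

The left-hand molecule is a six-membered ring of five carbons and one sulfur, with two double bonds in it. The right-hand molecule is an open chain with three double bonds, with sulfur at one end, the two methyl groups at the other, and the chlorophenyl ring as a branch on C1.

S6-C5 breaks, and no pair of atoms that is unbonded on the left is bonded on the right. The new double bonds lie between atoms that were already neighbours. S6-C3 rises to a double bond, and sulfur ends up with C3 as its one partner. C5-C1 rises to a double bond, and C9-C2 rises to a double bond. C1-C9 drops to a single bond, and C2-C3 drops to a single bond.

The geometries come from B3LYP-D3(BJ)/def2-SVP and stay the same at both levels; electronic energies in the gas phase are used throughout; reaction energies are differences between the reactant and the product, each at its lowest located minimum.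

At B3LYP/def2-SVP this step's reaction energy is 11.1 kcal/mol; at B3LYP-D3(BJ)/def2-SVP it is 13.9 kcal/mol: a shift of +2.8 kcal/mol.

Over 290 counted steps of this class, the shift has its median at +2.7 kcal/mol; +1.4 kcal/mol to +4.0 kcal/mol holds eight of ten; this step is among those counted and lies inside that span.

For a further step in this class, its reaction energy at B3LYP/def2-SVP plus 2.7 kcal/mol stands for the one at B3LYP-D3(BJ)/def2-SVP, give or take 1.3 kcal/mol, that span's farthest reach from its median; the margin is on the shift between the two levels alone, not on how accurate either level is.

This step by the rule: 11.1 kcal/mol plus 2.7 kcal/mol comes to 13.8 kcal/mol; the value computed at B3LYP-D3(BJ)/def2-SVP is 13.9 kcal/mol; the difference, 0.1 kcal/mol, is inside the margin.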